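The question: how high is the barrier on each of the four paths by which `C[CH:1]=[N+:7]=[N-:5]` can add to `C[C:6](C1CCCC1)=[CH2:3]`, and what sets these paths apart?

C1 of the diazo compound carries a methyl group and a hydrogen, N7 is its central nitrogen and N5 its terminal nitrogen. C3 of the alkene is a bare methylene end, and C6 next to it carries a methyl group and a cyclopentyl group. Drawn for path 3, the reaction is `C[CH:1]=[N+:7]=[N-:5].C[C:6](C1CCCC1)=[CH2:3]>>C[C@@H:1]1[N:7]=[N:5][CH2:3][C@@:6]1(C)C1CCCC1`. Two bonds form in every path and a five-membered ring closes, while C1-N7 drops to a single bond and C6-C3 drops to a single bond. The fork lies in which ends meet. Paths 3 and 4 join C1 to C6 and N5 to C3, while paths 2 and 1 join C1 to C3 and N5 to C6. The two paths of a pair differ only in the relative configuration at C1 and C6. Path 3 gives `C[C@@H]1N=NC[C@@]1(C)C1CCCC1`, path 2 gives `C[C@H]1C[C@@](C)(C2CCCC2)N=N1`, path 1 gives `C[C@H]1C[C@](C)(C2CCCC2)N=N1` and path 4 gives `C[C@@H]1N=NC[C@]1(C)C1CCCC1`.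

From the structures one would expect C1 to act as the nucleophilic end of the dipole and N5 to build its bond with ease. The forecaster reasoned that paths 1 and 2 should suit the natural polarisation of both partners (probably a mistake, since they join the nucleophilic C1 to C3, normally the electron-rich end of such an alkene) and should keep the substituted end of the dipole away from C6. The forecaster argued that paths 3 and 4 would invert these roles. The forecaster expected that both would lie above paths 1 and 2, because a bond between C1 and C6 would join two substituted carbons and fight the supposed electronic preference. Within each pair the forecaster thought that a methyl group on C1 trans to the cyclopentyl group should give the lower barrier. The forecaster judged that path 1 would lie below path 2 and that path 3 would lie below path 4.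

Throughout, energies are given in electronic energy at ωB97M-V/def2-TZVP//B3LYP-D3(BJ)/def2-SVP in the gas phase and a barrier is counted from the separated molecules, unless something else is named. On the order of the four barriers, the blind forecast that the barriers would rise in the order path 1, path 2, path 3 and path 4 holds as far as the calculation tells them apart: in rising order of the barrier in electronic energy above the separated molecules at ωB97M-V/def2-TZVP//B3LYP-D3(BJ)/def2-SVP in the gas phase: path 2, 14.8 kcal/mol, and path 1, 15.0 kcal/mol, about the same; path 3, 17.4 kcal/mol, and path 4, 17.6 kcal/mol, about the same.

For the two paths that close C1-C3, the barrier in electronic energy above the separated molecules at ωB97M-V/def2-TZVP//B3LYP-D3(BJ)/def2-SVP in the gas phase of path 2 and that of path 1 lie 0.2 kcal/mol apart, which counts as about the same. Path 2 and path 1 lie too close to name a winner. Between the two regiochemical pairs, the barrier in electronic energy above the separated molecules at ωB97M-V/def2-TZVP//B3LYP-D3(BJ)/def2-SVP in the gas phase of path 3 lies 2.6 kcal/mol above that of path 2. The barrier in electronic energy above the separated molecules at ωB97M-V/def2-TZVP//B3LYP-D3(BJ)/def2-SVP in the gas phase of path 4 lies 2.8 kcal/mol above that of path 2.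

What do the transition states look like? For this question, by bond order is meant the Wiberg bond order in the IAO basis, at B3LYP-D3(BJ)/def2-SVP. At each transition state the reacting atoms form a ring of five atoms. Start with the paths that close C1-C6 and N5-C3. C1-C6 stands at 35% of its change in bond order at the transition state of path 3, and N5-C3 stands at 32% of its change in bond order. C1-C6 and N5-C3 are about equally far along at the transition state of path 3. C1-C6 stands at 35% of its change in bond order at the transition state of path 4, and N5-C3 stands at 32% of its change in bond order. In the same way, at the transition state of path 4, C1-C6 and N5-C3 are about equally far along. Then come the paths closing C1-C3 and N5-C6. C1-C3 stands at 34% of its change in bond order at the transition state of path 2, and N5-C6 stands at 27% of its change in bond order. C1-C3 stands at 34% of its change in bond order at the transition state of path 1, and N5-C6 stands at 27% of its change in bond order.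

On the balance between the two forming bonds, in rising order of the synchronicity at the transition state: path 1, 0.89, and path 2, 0.89, about the same; path 3, 0.96, and path 4, 0.96, about the same. As for the position along the path, the transition state is early in all four paths.

Turning to the products, in rising order of the reaction energy in electronic energy between the separate, relaxed molecules of the two sides at ωB97M-V/def2-TZVP//B3LYP-D3(BJ)/def2-SVP in the gas phase: path 2, -43.7 kcal/mol, and path 1, -43.3 kcal/mol, about the same; path 3, -39.2 kcal/mol, and path 4, -38.6 kcal/mol, about the same.

Does the reaction energy go along with the barrier here?

Among the four paths, in every pair that differs in both, the lower barrier in electronic energy above the separated molecules at ωB97M-V/def2-TZVP//B3LYP-D3(BJ)/def2-SVP in the gas phase goes with the lower reaction energy between the separate, relaxed molecules of the two sides.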